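Look at what hangs on the reacting carbons before anything else. The dienophile in all four reactions is `[CH2:4]=[C:5](C=O)CC`. Its C4 is a bare methylene end with two hydrogens. Its C5 carries an ethyl group and a formyl group, so it has no hydrogen at all. The diene is a butadiene with one group on an end carbon, and the fluoro case is the diene `[CH2:8]=[CH:7]/[CH:6]=[CH:9]/F`. Here C8 is a methylene end, while C9 at the other end holds one hydrogen and the group that varies. C6 and C7 are the inner carbons, each with one hydrogen. The whole fluoro reaction, with labels on the reacting atoms, is `F/[CH:9]=[CH:6]/[CH:7]=[CH2:8].CC[C:5](C=O)=[CH2:4]>>CC[C@:5]1(C=O)[C@H:9](F)[CH:6]=[CH:7][CH2:8][CH2:4]1`.

Two bonds form. C8-C4 joins the two methylene ends, and C9-C5 joins the two substituted carbons. In the same step C4-C5 drops to a single bond, C6-C9 drops to a single bond, C8-C7 drops to a single bond, and C7-C6 rises to a double bond. The reacting atoms form a ring of six atoms at the transition state. The fluoro product is `CC[C@@:5]1(C=O)[CH2:4][CH2:8][CH:7]=[CH:6][C@H:9]1F`, with the ethyl and formyl groups on C5, the fluorine on the neighbouring C9, and the double bond now between C6 and C7.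

Across the series the one change is the group on C9, so it sits directly on a reacting atom. The chloro and bromo dienes are `[CH2:8]=[CH:7]/[CH:6]=[CH:9]/Cl` and `[CH2:8]=[CH:7]/[CH:6]=[CH:9]/Br`. These two and the fluoro member form one group as drawn, with a single halogen atom on C9. The nitro diene is `[CH2:8]=[CH:7]/[CH:6]=[CH:9]/[N+](=O)[O-]`, and it stands apart: C9 is bonded to a nitrogen that bears a formal positive charge and two oxygens.

The forecaster reasoned that the formyl group would make the dienophile electron-poor, and that electrons would flow into it from the diene. The forecaster expected that C9 would take on a partial positive charge at the transition state. The group on C9 should then matter in two ways: how it copes with that charge, and how much room it takes up beside the new bond to C5. The forecaster judged that the nitro group would pull electron density out of the diene and would work against that charge. The forecaster thought that all three halogens could lend a lone pair to C9, that fluorine would lend it best, and that chlorine and then bromine would lend it less well. The forecaster reasoned that the inductive pull of fluorine would be offset by its small size. Bromine, the largest, would pay the most for room beside C5. The forecaster concluded that the barriers would rise from the fluoro member through the chloro member and the bromo member to the nitro member.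

Now to the calculation. The setting, unless another is named: electronic energy, ωB97M-V/def2-TZVP//B3LYP-D3(BJ)/def2-SVP, the gas phase, with a barrier measured from the separated molecules. The members are compared by their exo transition states, and the endo ones are left out.

The blind forecast that the barriers would rise in the order the fluoro member, the chloro member, the bromo member and the nitro member stays open: the calculation does not settle it: in rising order of the barrier in electronic energy above the separated molecules at ωB97M-V/def2-TZVP//B3LYP-D3(BJ)/def2-SVP in the gas phase: the nitro member, 18.3 kcal/mol, and the bromo member, 18.7 kcal/mol, and the chloro member, 18.7 kcal/mol, and the fluoro member, 19.0 kcal/mol, about the same. Across the four, the calculation has a range of 0.7 kcal/mol between the lowest and the highest value of the barrier in electronic energy above the separated molecules at ωB97M-V/def2-TZVP//B3LYP-D3(BJ)/def2-SVP in the gas phase in the series.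

Take the energy of the whole reaction next. Ring closure comes with a reaction energy for the fluoro member of -44.1 kcal/mol in electronic energy between the separate, relaxed molecules of the two sides at ωB97M-V/def2-TZVP//B3LYP-D3(BJ)/def2-SVP in the gas phase. Beside it stands a reaction energy for the chloro member of -43.2 kcal/mol in electronic energy between the separate, relaxed molecules of the two sides at ωB97M-V/def2-TZVP//B3LYP-D3(BJ)/def2-SVP in the gas phase. Then comes a reaction energy for the nitro member of -42.3 kcal/mol in electronic energy between the separate, relaxed molecules of the two sides at ωB97M-V/def2-TZVP//B3LYP-D3(BJ)/def2-SVP in the gas phase. Alongside these stands a reaction energy for the bromo member of -45.0 kcal/mol in electronic energy between the separate, relaxed molecules of the two sides at ωB97M-V/def2-TZVP//B3LYP-D3(BJ)/def2-SVP in the gas phase.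

What about the bond that the varied group's own carbon has to make: how far apart are C9 and C5 at the transition state? In rising order of the length of C9-C5 at the transition state: the fluoro member, 2.61 Å, and the nitro member, 2.61 Å, about the same; the chloro member, 2.65 Å, and the bromo member, 2.67 Å, about the same.

Distance is one measure, and bond order is another. Bond orders are Wiberg bond orders in the IAO basis, at B3LYP-D3(BJ)/def2-SVP. How far have C8-C4 and C9-C5 come at the transition state? C8-C4 stands at 46% of its change in bond order at the transition state of the fluoro member, and C9-C5 stands at 20% of its change in bond order. Next, at the transition state of the chloro member, C9-C5 is less advanced than C8-C4, and on average the two forming bonds stand at 34% of their change in bond order at the transition state of the chloro member. Then, C8-C4 stands at 46% of its change in bond order at the transition state of the nitro member, and C9-C5 stands at 20% of its change in bond order. Alongside that, C8-C4 stands at 48% of its change in bond order at the transition state of the bromo member, and C9-C5 stands at 20% of its change in bond order.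

How evenly do the two bonds change? One figure puts this in a single value, and the calculation has a synchronicity of 0.60 at the transition state of the fluoro member and a synchronicity of 0.59 at the transition state of the chloro member. Beside these come a synchronicity of 0.61 at the transition state of the nitro member and a synchronicity of 0.58 at the transition state of the bromo member. On the place of the saddle point along the path, the transition state is early in all four members.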